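Note to self: read the drawing first. In `C[B:7](C)[C@H:3]1[CH:9]=[CH:2][CH:6]=[C:8]1c1ccc(C#N)cc1` the dimethylboryl group sits on ring carbon C3, the para-cyanophenyl group sits on the neighbouring C8, and C9, the other neighbour of C3, carries a hydrogen. The ring has five carbons. The whole step as drawn is `C[B:7](C)[C@H:3]1[CH:9]=[CH:2][CH:6]=[C:8]1c1ccc(C#N)cc1>>C[B:7](C)[C@@H:9]1[CH:3]=[C:8](c2ccc(C#N)cc2)[CH:6]=[CH:2]1`.

The step drawn here, read from left to right, is a [1,5]-sigmatropic shift of a boryl group around a cyclopentadiene ring. B7-C9 forms and B7-C3 breaks. C3-C8 rises to a double bond, C2-C6 rises to a double bond, C9-C2 drops to a single bond, and C6-C8 drops to a single bond. In the product, C3 lies between the boron-bearing carbon and C8.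

What would the structures alone suggest? The forecaster pictured boron with its empty p orbital bonded to C3 and C9 at once in the transition state. It reasoned that the three remaining ring carbons should become somewhat electron-rich and that the cyano-aryl group should take up that charge. The forecaster expected a barrier of the usual kind for a moving boryl group, lowered a little by the aryl group. For the two ends, the forecaster reasoned that the methyls on boron would press against the aryl group in the reactant. It reasoned that the move to C9 should relieve that contact and that the aryl conjugation should change little. The forecaster expected a slightly downhill reaction.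

So how high is the saddle point? What follows is electronic energy at ωB97M-V/def2-TZVP on geometries from B3LYP-D3(BJ)/def2-SVP in the gas phase wherever nothing else is named, with each barrier counted from the reactant at its lowest located minimum. The calculation arrives at a barrier in electronic energy above the reactant at its lowest located minimum at ωB97M-V/def2-TZVP//B3LYP-D3(BJ)/def2-SVP in the gas phase that comes to 4.1 kcal/mol. The blind forecast of 12.0 kcal/mol for the barrier in electronic energy above the reactant at its lowest located minimum at ωB97M-V/def2-TZVP//B3LYP-D3(BJ)/def2-SVP in the gas phase lies 7.9 kcal/mol over the calculated value.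

Now the kinds of energy, starting from that bare electronic number. Zero-point energy is the vibrational energy a molecule keeps even at absolute zero. Counting that term brings a barrier in electronic energy with zero-point energy above the reactant at its lowest located minimum at ωB97M-V/def2-TZVP//B3LYP-D3(BJ)/def2-SVP in the gas phase that comes to 3.9 kcal/mol. Enthalpy comes next, with a barrier in enthalpy above the reactant at its lowest located minimum at ωB97M-V/def2-TZVP//B3LYP-D3(BJ)/def2-SVP in the gas phase that comes to 3.4 kcal/mol. The harmonic treatment then yields a barrier in free energy (harmonic, 1 atm) above the reactant at its lowest located minimum at ωB97M-V/def2-TZVP//B3LYP-D3(BJ)/def2-SVP in the gas phase that comes to 5.1 kcal/mol. Handling the low modes after Grimme yields a barrier in free energy (low modes after Grimme, 1 atm) above the reactant at its lowest located minimum at ωB97M-V/def2-TZVP//B3LYP-D3(BJ)/def2-SVP in the gas phase that comes to 4.6 kcal/mol. A switch of standard state in the harmonic case gives a barrier in free energy (harmonic, 1 M) above the reactant at its lowest located minimum at ωB97M-V/def2-TZVP//B3LYP-D3(BJ)/def2-SVP in the gas phase that comes to 5.1 kcal/mol. The same switch with the Grimme treatment gives a barrier in free energy (low modes after Grimme, 1 M) above the reactant at its lowest located minimum at ωB97M-V/def2-TZVP//B3LYP-D3(BJ)/def2-SVP in the gas phase that comes to 4.6 kcal/mol.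

Next, keep the geometries and swap the method. On the geometries optimised at B3LYP-D3(BJ)/def2-SVP, the saddle point's and those of the minima on both sides, the barrier in electronic energy above the reactant at its lowest located minimum in the gas phase comes to 5.3 kcal/mol at B3LYP-D3(BJ)/def2-SVP, 5.3 kcal/mol at B3LYP-D3(BJ)/6-31G(d), 3.5 kcal/mol at M06-2X/def2-TZVP, 4.9 kcal/mol at ωB97X-D/def2-TZVP and 4.1 kcal/mol at ωB97M-V/def2-TZVP. Set against the geometry's own level, in electronic energy in the gas phase, the change from B3LYP-D3(BJ)/def2-SVP to M06-2X/def2-TZVP//B3LYP-D3(BJ)/def2-SVP lowers the barrier, counted from the reactant at its lowest located minimum, by 1.8 kcal/mol. Likewise, in electronic energy in the gas phase, the change from B3LYP-D3(BJ)/def2-SVP to ωB97X-D/def2-TZVP//B3LYP-D3(BJ)/def2-SVP moves the barrier, counted from the reactant at its lowest located minimum, by 0.3 kcal/mol, which counts as about the same. Last of these, in electronic energy in the gas phase, the change from B3LYP-D3(BJ)/def2-SVP to B3LYP-D3(BJ)/6-31G(d)//B3LYP-D3(BJ)/def2-SVP moves the barrier, counted from the reactant at its lowest located minimum, by 0.0 kcal/mol, which counts as about the same.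

Where the step leads is `CB(C)[C@H]1C=CC(c2ccc(C#N)cc2)=C1`. The step has a reaction energy in electronic energy between the minima at the two ends of the path at ωB97M-V/def2-TZVP//B3LYP-D3(BJ)/def2-SVP in the gas phase that comes to 1.7 kcal/mol. It shows a reaction energy in electronic energy between the separate, relaxed molecules of the two sides at ωB97M-V/def2-TZVP//B3LYP-D3(BJ)/def2-SVP in the gas phase that comes to 1.7 kcal/mol. The path carries a reaction energy in electronic energy between the minima at the two ends of the path at B3LYP-D3(BJ)/def2-SVP in the gas phase that comes to 2.7 kcal/mol. The blind forecast of -2.0 kcal/mol for the reaction energy in electronic energy between the separate, relaxed molecules of the two sides at ωB97M-V/def2-TZVP//B3LYP-D3(BJ)/def2-SVP in the gas phase lies 3.7 kcal/mol under the calculated value.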